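Begin with what the drawing shows and nothing beyond it. In `Fc1cccc([C:5]([S:6][CH2:1][CH:2]=[CH2:3])=[CH2:8])c1` the sulfur S6 links two carbons. One is C5, which bears a benzene ring with one fluorine on it and is double-bonded to the methylene end C8. The other is C1, the start of an allyl chain that ends in the methylene C3. The ring on C5 is the one group that sits directly on a reacting atom; C1, C2, C3 and C8 carry hydrogens alone.

Which bonds have to change? The reaction is `Fc1cccc([C:5]([S:6][CH2:1][CH:2]=[CH2:3])=[CH2:8])c1>>Fc1cccc([C:5](=[S:6])[CH2:8][CH2:3][CH:2]=[CH2:1])c1`. C8-C3 forms and S6-C1 breaks. C5-S6 and C1-C2 each rise to a double bond, while C8-C5 and C2-C3 each drop to a single bond. The product is `C=CCCC(=S)c1cccc(F)c1`.

Where, then, is the fork? Both paths start from this one structure, change these same bonds and reach this same product. In both, the reacting atoms form a ring of six atoms. The paths go by the name of that ring's shape: chair or boat.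

What might be expected from the structures alone? The forecaster reasoned that the boat would hold the two terminal carbon pairs eclipsed above each other, while the chair would stagger them. The forecaster judged that the aryl group on C5 would not separate the two shapes strongly. The remote fluorine should leave the preference untouched. The forecaster expected that the chair path would lie below the boat path. The forecaster argued that the larger, softer sulfur atom would shrink the gap from its oxygen value.

What follows is electronic energy at ωB97M-V/def2-TZVP on geometries from B3LYP-D3(BJ)/def2-SVP in the gas phase wherever nothing else is named, with each barrier counted from the reactant at its lowest located minimum. On the order of the two paths, the blind forecast that the chair path would have the lower barrier holds: the barrier in electronic energy above the reactant at its lowest located minimum at ωB97M-V/def2-TZVP//B3LYP-D3(BJ)/def2-SVP in the gas phase on the chair path, 25.7 kcal/mol, is lower than that on the boat path, 31.8 kcal/mol. As for the size of the difference, the blind forecast of 4.0 kcal/mol for the gap by which the chair path would lie below the other, both barriers taken in electronic energy above the reactant at its lowest located minimum at ωB97M-V/def2-TZVP//B3LYP-D3(BJ)/def2-SVP in the gas phase, came out 2.1 kcal/mol too small.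

Two barrier heights say nothing yet about the saddle points themselves. How far has each bond travelled when the top is reached? The charges are IAO charges and the bond orders are of Wiberg's kind, in the IAO basis, at B3LYP-D3(BJ)/def2-SVP. Start with the chair: C8-C3 has covered 46% of the way to its product bond order at the chair transition state, and S6-C1 has covered 48% of the way to its product bond order. S6-C1 and C8-C3 are about equally far along at the chair transition state. Then the boat: C8-C3 has covered 41% of the way to its product bond order at the boat transition state. For the breaking bond, the share of its change in bond order that S6-C1 has made at the boat transition state, 57%, is larger than that at the chair transition state, 48%. And where does each saddle point stand between reactant and product? The transition state is central in both paths.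

What separates the two barriers in numbers? The barrier in electronic energy above the reactant at its lowest located minimum at ωB97M-V/def2-TZVP//B3LYP-D3(BJ)/def2-SVP in the gas phase of the boat path lies 6.1 kcal/mol above that of the chair path. The chair path is favoured over the boat path, of the paths computed.

What of the far end of each path? The reaction energy in electronic energy between the separate, relaxed molecules of the two sides at ωB97M-V/def2-TZVP//B3LYP-D3(BJ)/def2-SVP in the gas phase on the chair path, -2.2 kcal/mol, and that on the boat path, -2.1 kcal/mol, are about the same.

And the charges at the saddle points? The two paths are about the same in the charge on C8, the charge on C1 and the charge on C3, all at the transition state. The atom still to be checked is the sulfur: the charge on S6 at the boat transition state, -0.06 e, is more negative than that at the chair transition state, -0.02 e.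

The geometries come with barriers of their own: the barrier in electronic energy above the reactant at its lowest located minimum at B3LYP-D3(BJ)/def2-SVP in the gas phase on the chair path, 18.9 kcal/mol, is lower than that on the boat path, 23.8 kcal/mol.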